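`CS(=O)(=O)[N:8]=[N+:9]=[N-:6].c1cc([C:1]#[CH:2])co1`

One group changes between these two reactions, and it is the group on N8: methylsulfonyl in one azide, 4-fluorophenyl in the other. Everything else, the alkyne included, stays as drawn. Write out the methylsulfonyl member: `CS(=O)(=O)[N:8]=[N+:9]=[N-:6].c1cc([C:1]#[CH:2])co1>>CS(=O)(=O)[n:8]1[n:9][n:6][cH:2][c:1]1-c1ccoc1`. Now the 4-fluorophenyl member: `Fc1ccc([N:8]=[N+:9]=[N-:6])cc1.c1cc([C:1]#[CH:2])co1>>Fc1ccc(-[n:8]2[n:9][n:6][cH:2][c:1]2-c2ccoc2)cc1`.

Which bonds must form? N8 bonds to C1 and N6 bonds to C2, so a ring of five atoms closes: N8-C1 forms, and N6-C2 forms. Where does the changed group sit, then? Directly on N8, an atom that gains a bond.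

That leaves you with some open questions. What does the swap do to the barrier? What happens at N8-C1, the bond on the changed atom, and then at N6-C2, at the other end of the azide? And where does the step end?

Take the barrier. A word on the footing comes with it: what follows is electronic energy at ωB97M-V/def2-TZVP on geometries from B3LYP-D3(BJ)/def2-SVP in the gas phase, with each barrier counted from the separated molecules, wherever nothing else is named. In the calculation, going from the methylsulfonyl member to the 4-fluorophenyl member lowers the barrier in electronic energy above the separated molecules at ωB97M-V/def2-TZVP//B3LYP-D3(BJ)/def2-SVP in the gas phase by 1.4 kcal/mol, from 20.8 kcal/mol to 19.4 kcal/mol.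

Now look at each transition state and judge them for yourself. You need one more convention here: the bond orders are of Wiberg's kind, in the IAO basis, at B3LYP-D3(BJ)/def2-SVP. Begin with N8-C1, then hold N6-C2 beside it. How long are these two bonds in the optimised structures? N6-C2 at the transition state of the methylsulfonyl member, 2.04 Å, is shorter than N8-C1, 2.32 Å. Turn to the 4-fluorophenyl group on N8: N8-C1 at the transition state of the 4-fluorophenyl member, 2.32 Å, is longer than N6-C2, 2.06 Å. Put the two structures side by side, and the two members are about the same in the N8-C1 distance, the N6-C2 distance, the share of its change in bond order that N8-C1 has made and the share of its change in bond order that N6-C2 has made, all at the transition state. Where on the path does this saddle point sit? The transition state is early in both members.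

What about the end of the step, with the ring closed? Here the computed energies give the reaction energy in electronic energy between the separate, relaxed molecules of the two sides at ωB97M-V/def2-TZVP//B3LYP-D3(BJ)/def2-SVP in the gas phase for the 4-fluorophenyl member, -71.5 kcal/mol, is lower than that for the methylsulfonyl member, -64.0 kcal/mol.

One more comparison puts the two barriers next to each other again, and you can hold it against the figures you met at the start: the barrier in electronic energy above the separated molecules at B3LYP-D3(BJ)/def2-SVP in the gas phase for the methylsulfonyl member, 13.0 kcal/mol, and that for the 4-fluorophenyl member, 13.2 kcal/mol, are about the same.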